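Reaction as drawn: `c1([C@H]2NC(NC(C)=C2C(=O)OCC)=O)cc(c([c:2]c1Cl)OC[CH:3]=[CH2:6])OC>>C1(=C(NC(N[C@@H]1c1c([c:2]2[CH2:6][CH:3]COc2c(c1)OC)Cl)=O)C)C(=O)OCC`.

C2 is the aryl radical carbon, and it carries no hydrogen. One ring neighbour of C2 bears the chlorine. The other bears the oxygen of the allyl ether, and a methoxy group sits on the next ring carbon beyond that. The ring with the ester and the urea unit stands on the aryl carbon next to the chlorine-bearing one. From the ether oxygen a methylene group runs to C3, the inner alkene carbon, which has one hydrogen. C6 is the terminal methylene carbon of the alkene.

As drawn, the step is a six-membered ring closure by an aryl radical on an allyl group.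

What changes, as drawn? C6-C2 is the new bond, and C6-C3 falls to a single bond. Nothing breaks. In the drawn product, C3 is the radical carbon.

How far apart are C6 and C2 in the transition structure? And what does the alkene bond look like there, set beside the two other pictures? The reactant has a C6-C3 distance of 1.32 Å at the path's start. The saddle point shows C6-C2 measuring 2.35 Å at the transition state and C6-C3 at 1.34 Å at the saddle point. The product has C6-C2 of length 1.51 Å in the path's last minimum and C6-C3 at 1.48 Å in the path's last minimum.

Now the energies, and a note for later: counting starts at the minimum at the start of the path, in gas-phase electronic energy. The geometries and energies rest on the neural network potential OrbMol v2. How high is the climb to that saddle point? The calculation returns a barrier of 5.6 kcal/mol. And the energy of the whole step? For the closure, the figure is a -41.0 kcal/mol reaction energy, between the minima at either end. A single starting conformer lies behind the barrier. The potential mimics ωB97M-V in def2-TZVPD.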